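`COC(=O)[C:9]1=[CH:11][C@@H:10]2[C:6](=O)[O:3][C@H:1]1[C:4](Br)=[CH:7]2`

Reading the drawing first. C9 carries the ester group and is bonded to the bridgehead C1. C4 carries the bromine and is bonded to C1 as well. The other bridgehead, C10, is bonded to C11 and C7, the hydrogen-bearing ends of the two carbon-carbon double bonds. Each bridgehead carries one hydrogen. The lactone bridge between them is two atoms long: O3 sits on C1, and the carbonyl carbon C6 sits on C10.

The step as drawn: `COC(=O)[C:9]1=[CH:11][C@@H:10]2[C:6](=O)[O:3][C@H:1]1[C:4](Br)=[CH:7]2>>COC(=O)[c:9]1[cH:11][cH:10][cH:7][c:4](Br)[cH:1]1.O=[C:6]=[O:3]`.

As drawn, from left to right, this step is a retro-Diels-Alder loss of carbon dioxide from the bicyclic adduct of a 2-pyrone and an alkyne.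

Two bonds break, C10-C6 and C1-O3. C6 leaves with O3 and its carbonyl oxygen as carbon dioxide, and the six remaining ring carbons make a benzene ring that keeps the ester group and the bromine. C10-C11 and C1-C4 gain double-bond character in the same step.

From these structures one would expect a large driving force. The forecaster reasoned that breaking a carbon-oxygen and a carbon-carbon single bond would cost energy. It reasoned that the new benzene ring and the second carbon-oxygen double bond of carbon dioxide would repay that cost and more. The reaction energy should then be strongly negative. The forecaster judged that the ester group and the bromine would have a small effect on the barrier because they sat on alkene carbons. It thought they might lower the barrier slightly through extra conjugation.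

Now the energies. What follows is electronic energy at ωB97M-V/def2-TZVP on geometries from B3LYP-D3(BJ)/def2-SVP in the gas phase wherever nothing else is named, with each barrier counted from the reactant at its lowest located minimum.

The saddle point sits at a barrier of 20.0 kcal/mol in electronic energy above the reactant at its lowest located minimum at ωB97M-V/def2-TZVP//B3LYP-D3(BJ)/def2-SVP in the gas phase.

The blind forecast of 26.0 kcal/mol for the barrier in electronic energy above the reactant at its lowest located minimum at ωB97M-V/def2-TZVP//B3LYP-D3(BJ)/def2-SVP in the gas phase lies 6.0 kcal/mol over the calculated value.

Zero-point energy enters next, with a barrier of 18.1 kcal/mol in electronic energy with zero-point energy above the reactant at its lowest located minimum at ωB97M-V/def2-TZVP//B3LYP-D3(BJ)/def2-SVP in the gas phase. Thermal terms then give a barrier of 18.3 kcal/mol in enthalpy above the reactant at its lowest located minimum at ωB97M-V/def2-TZVP//B3LYP-D3(BJ)/def2-SVP in the gas phase. The step to free energy brings a barrier of 18.0 kcal/mol in free energy (harmonic, 1 atm) above the reactant at its lowest located minimum at ωB97M-V/def2-TZVP//B3LYP-D3(BJ)/def2-SVP in the gas phase. Treating the low modes separately leaves a barrier of 18.0 kcal/mol in free energy (low modes after Grimme, 1 atm) above the reactant at its lowest located minimum at ωB97M-V/def2-TZVP//B3LYP-D3(BJ)/def2-SVP in the gas phase.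

The standard state names the reference that a free energy refers to: a fixed pressure for a gas, a fixed concentration for a dissolved species. On the concentration scale the harmonic treatment has a barrier of 18.0 kcal/mol in free energy (harmonic, 1 M) above the reactant at its lowest located minimum at ωB97M-V/def2-TZVP//B3LYP-D3(BJ)/def2-SVP in the gas phase. The low-mode treatment on that scale has a barrier of 18.0 kcal/mol in free energy (low modes after Grimme, 1 M) above the reactant at its lowest located minimum at ωB97M-V/def2-TZVP//B3LYP-D3(BJ)/def2-SVP in the gas phase.

Now where the step leads. The path has a -48.3 kcal/mol reaction energy in electronic energy between the minima at the two ends of the path at ωB97M-V/def2-TZVP//B3LYP-D3(BJ)/def2-SVP in the gas phase. The geometry method gives a -53.1 kcal/mol reaction energy in electronic energy between the minima at the two ends of the path at B3LYP-D3(BJ)/def2-SVP in the gas phase. The products apart have a -45.2 kcal/mol reaction energy in electronic energy between the separate, relaxed molecules of the two sides at ωB97M-V/def2-TZVP//B3LYP-D3(BJ)/def2-SVP in the gas phase.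

The blind forecast of -54.0 kcal/mol for the reaction energy in electronic energy between the separate, relaxed molecules of the two sides at ωB97M-V/def2-TZVP//B3LYP-D3(BJ)/def2-SVP in the gas phase lies 8.8 kcal/mol under the calculated value.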